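How high is the barrier for this step? I turn to the drawing. `[Pd+:6](<-[P:5](C(C)C)(C(C)C)C(C)C)(<-[OH:1][B-:4](O)(O)[c:3]1ccc(cc1)F)[c:2]1c(ccc(c1)NC(=O)Cn1c2c(cccc2)nc1-c1c(non1)N)[N+](=O)[O-]>>[Pd:6](<-[P:5](C(C)C)(C(C)C)C(C)C)(<-[OH:1][B:4](O)O)([c:2]1c([N+]([O-])=O)ccc(c1)NC(Cn1c(-c2nonc2N)nc2c1cccc2)=O)[c:3]1ccc(cc1)F` What happens here is the transmetalation of an aryl boronate to palladium. On Pd6 I read P5, O1 and C2 of the nitroaryl ring. P5 belongs to triisopropylphosphine. On B4 I read O1, the other hydroxy groups and C3 of the fluorophenyl ring. C3 leaves B4 for Pd6. C3 already touches Pd6 at the start, though the drawing shows no bond between the two. Geometries and energies were computed with OrbMol v2, a neural network potential. The forecast came first, blind to every number.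

The forecaster saw a cationic palladium centre with an electron-poor nitroaryl group and an anionic boronate held through O1, and judged that C3 already leaned into the open site opposite P5, leaving little reorganisation to do. The ring of Pd6, O1, B4 and C3 looked preorganised for electrophilic attack of palladium on the carbon-boron bond. The nitroaryl group was thought to help by making palladium electrophilic, while the para fluorine only slightly weakened C3 as a nucleophile. Ring tension and the strong phosphine donor opposite the incoming carbon were counted as costs, which led to a modest barrier. At the saddle point C3 was pictured almost bonded to palladium, with the carbon-boron bond only partly stretched and boron starting toward trigonal geometry. For the end, the forecaster weighed the loss of internal charge separation in the gas phase, giving a neutral diaryl palladium and a neutral boric acid held on O1, against a weaker oxygen donor and a lost carbon-boron bond, and settled on a clearly exothermic step.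

Now the calculation. The scale is gas-phase electronic energy, and a barrier counts from the starting form, where nothing else is named. The path crosses a saddle point 11.7 kcal/mol above the start in electronic energy. Only one starting conformer was followed. For the barrier in electronic energy the guess was 12.0 kcal/mol, 0.3 kcal/mol too high. The thermal correction gives a free energy barrier of 10.8 kcal/mol at 298 K (low modes after Grimme). The step ends 6.4 kcal/mol below its start in electronic energy. The forecast of -17.0 kcal/mol for end minus start in electronic energy was 10.6 kcal/mol too low. In free energy at 298 K the end lies at -7.7 kcal/mol against the start. I also log a barrier of 18.1 kcal/mol in electronic energy for the way back.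

Then the geometry. At the transition state C3 stands opposite P5, and O1 opposite C2. In the form it leaves Pd6-C3 is 2.33 Å, at the transition state 2.13 Å, in the form it reaches 2.03 Å. For the forming bond at the saddle point the guess was 2.20 Å, 0.07 Å too long. C3-B4 is 1.65 Å in the form it leaves and 2.02 Å at the transition state. For the breaking bond at the saddle point the guess was 1.85 Å, 0.17 Å too short. At the transition state B4-O1 comes to 1.48 Å; it is 1.57 Å in the form it leaves and 1.40 Å in the form it reaches. Pd6-P5 reads 2.33 Å at the transition state, against 2.27 Å in the form it leaves and 2.39 Å in the form it reaches. Pd6-O1 goes from 2.10 Å in the form it leaves to 2.13 Å at the transition state. The potential's training target was ωB97M-V/def2-TZVPD, which it reproduces approximately. The angle C2-Pd6-O1 goes from 171° in the form it leaves to 167° at the transition state and to 173° in the form it reaches. Only this step of the coupling was computed, starting from the bound boronate.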